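Begin at the reactant end of the path, where every bond stands as drawn on the left: `COc1ccc([C:8]#[N+:1][N-:4]C)cc1.C[C:9]#[CH:2]>>COc1ccc(-[c:8]2[n:1][n:4](C)[cH:2][c:9]2C)cc1`. The step drawn here, read from left to right, is a 1,3-dipolar cycloaddition of a nitrile imine to an alkyne.

Read the left side as a bench chemist reads a drawing. C8 carries a benzene ring with a methoxy group para to it, and C8 is joined to N1 by a triple bond. N1 bears the formal plus charge and is joined to N4, which bears the formal minus charge and a methyl group. The second partner is a three-carbon alkyne: C9 carries the methyl group and is joined by a triple bond to C2, the end carbon with its hydrogen.

The product on the right holds a five-membered ring with two neighbouring nitrogens. Two bonds form, C8-C9 and N4-C2, so the ring closes. In that ring N1 stands between C8 and N4, and C9 stands between C8 and C2. Each atom keeps its group: the benzene ring on C8, a methyl group on C9, the hydrogen on C2 and a methyl group on N4.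

The drawing leaves open how high the path goes and where its top stands. For those answers the calculation has to speak. Two ground rules for the numbers: the level here is B3LYP-D3(BJ)/def2-SVP in the gas phase and the kind of energy electronic energy, save where another is named; a barrier is measured from the complex of the two partners. For the bonds, by bond order is meant the Wiberg bond order in the IAO basis, by charge the IAO charge.

How far apart do C8 and C9, and N4 and C2, stand on the climb? 3% into the stretch of the path in which the bonds change, the electronic energy at B3LYP-D3(BJ)/def2-SVP in the gas phase stands at 9.8 kcal/mol above the complex of the two partners; C8-C9 is 2.63 Å long (bond order 0.08), N4-C2 is 2.54 Å long (0.09).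

Where does the transition state lie? 21% of the stretch of the path in which the bonds change lies before the transition state.

How high is the barrier? The calculation finds a barrier of 12.3 kcal/mol at B3LYP-D3(BJ)/def2-SVP in the gas phase, in electronic energy, above the complex of the two partners. Beside it stands a barrier of 13.7 kcal/mol at ωB97M-V/def2-TZVP//B3LYP-D3(BJ)/def2-SVP in the gas phase, in electronic energy, above the complex of the two partners.

How far have the two forming bonds come at the transition state? Early or late is judged here by the bond orders: on average the two forming bonds have come 16% of their way at the transition state (early under 40%, late over 60%), which makes it early; the place on the way, in per cent of the stretch, is a second measure. The path runs in one stage.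

What do C8-C9 and N4-C2 look like on the way down? 49% into the stretch of the path in which the bonds change, the electronic energy at B3LYP-D3(BJ)/def2-SVP in the gas phase stands at 2.5 kcal/mol below the complex of the two partners; C8-C9 is 2.03 Å long (bond order 0.62), N4-C2 is 2.02 Å long (0.60). At 49% of that stretch the path is not yet at its end: the energy there lies 99.1 kcal/mol above the minimum at the product end of the path. Across the whole path the calculation gives a reaction energy of -101.6 kcal/mol at B3LYP-D3(BJ)/def2-SVP in the gas phase, in electronic energy, between the minima at the two ends of the path.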